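`C[O:4][C:1][CH2:3]c1ccc(F)cc1`

How far has H3 travelled between its two carbons when this step crosses its saddle point, and what does that crossing cost? Start with the drawing: `C[O:4][C:1][CH2:3]c1ccc(F)cc1>>C[O:4]/[CH:1]=[CH:3]/c1ccc(F)cc1`. As drawn, from left to right, this step is a 1,2-shift of hydrogen in a singlet carbene.

Read the left side with care. C1 carries the methoxy group through O4, and its only other neighbour is C3. C3 holds H3, one further hydrogen and the fluorophenyl ring. On the right, the former H3 sits on C1, and a double bond joins C1 and C3. What has to happen, then? One bond forms, H3-C1, and one breaks, H3-C3, while C3-C1 rises to a double bond. O4-C1 is drawn single on both sides, and you will want to look at it again at the saddle point. Three questions are open now. Where does H3 stand at the top? How far has each bond come? Which atoms take up electrons as the hydrogen moves over?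

Go to the saddle point. The calculation finds a single imaginary frequency of 1338i cm-1. The optimised structure has lengths of 1.32 Å for H3-C1 and 1.33 Å for H3-C3 at the transition state. Now compare the ends: the path opens with H3-C3 measuring 1.11 Å at the reactant end of the path and closes with H3-C1 measuring 1.09 Å at the product end of the path.

How far has each bond come? The bond orders are of Wiberg's kind, in the IAO basis and the charges are IAO charges, at B3LYP-D3(BJ)/def2-SVP. In those terms, H3-C1 stands at 47% of its change in bond order at the transition state, and H3-C3 stands at 51% of its change in bond order. What about the two bonds around C1? The saddle point carries a C3-C1 bond order of 1.39 and an O4-C1 bond order of 1.20. The two forming and breaking bonds have made 49% of their change in bond order on average, and this is a central transition state. Along the path the bonds change in one stage.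

Now follow the electrons. Take the carbon that receives the hydrogen: compare 0.00 e on C1 at the reactant end of the path with -0.12 e on C1 at the transition state. Its neighbour shows -0.28 e on C3 at the reactant end of the path, and then -0.18 e on C3 at the transition state. The migrating atom itself has 0.12 e on H3 at the reactant end of the path, and then 0.23 e on H3 at the transition state.

So what does the crossing cost? Unless something else is named, an energy here is an electronic energy at ωB97M-V/def2-TZVP on geometries from B3LYP-D3(BJ)/def2-SVP in the gas phase, and a barrier is counted from the minimum at the reactant end of the path. For this hydrogen shift, the calculation gives a barrier of 20.0 kcal/mol in electronic energy above the minimum at the reactant end of the path at ωB97M-V/def2-TZVP//B3LYP-D3(BJ)/def2-SVP in the gas phase. Does a continuum medium change that picture? Going from the gas phase to the SMD (solvation model based on density) continuum model of acetonitrile at B3LYP-D3(BJ)/def2-SVP, in electronic energy, moves the barrier, counted from the minimum at the reactant end of the path, by 0.7 kcal/mol, which counts as about the same.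

And where does the step end, once H3 has settled on C1? The path closes with a reaction energy in electronic energy between the minima at the two ends of the path at ωB97M-V/def2-TZVP//B3LYP-D3(BJ)/def2-SVP in the gas phase that comes to -49.4 kcal/mol.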